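How high a barrier stands between a ring radical and a new carbon-carbon bond? Here is the step as drawn, and you can read a lot from it: `C(C)(C)(OC(=O)N[C@H]1CC(C[CH:5]1)=C)C.[CH:4](=[CH2:2])C(OC)=O>>C1C(C[C@H](NC(=O)OC(C)(C)C)[C@H:5]1[CH2:2][CH:4]C(OC)=O)=C`

In kind, the step is an addition of a carbon radical to an alkene bearing an acceptor group.

Take the substrate. You see a five-membered ring with a methylene group joined to it by a double bond outside the ring, and that double bond stays as drawn on both sides. C5 is the ring carbon with the unpaired electron. Its ring neighbour carries a nitrogen, and that nitrogen bears a tert-butoxycarbonyl group. Now the methyl acrylate. C2 is the terminal carbon of its double bond, C4 is the inner one, and C4 bears the ester group.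

Which bonds change? C5-C2 forms, and no drawn bond breaks. C2-C4 drops to a single bond, and in the product C4 carries the unpaired electron beside the ester group.

That leaves you with open questions. How close are C5 and C2 at the saddle? How much has C2-C4 stretched there?

The computed structure shows a C5-C2 separation of 2.27 Å at the saddle, against C5-C2 measuring 1.54 Å at the product end of the path. For the acrylate's double bond, compare three pictures: C2-C4 measuring 1.32 Å at the reactant end of the path, C2-C4 measuring 1.35 Å at the saddle point and C2-C4 measuring 1.48 Å at the path's end.

Now for the energy: barriers start from the partners' complex, in gas-phase electronic energy. The neural network potential OrbMol v2 produced coordinates and energies.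

How high is the climb, then? The step faces a 7.3 kcal/mol barrier. And where does the step finish? The calculation finds a reaction energy of -26.0 kcal/mol, from the first minimum to the last. The start is one located arrangement of the partners, in one conformer, which need not be the lowest. The potential imitates ωB97M-V/def2-TZVPD.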